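`CC(C)C[C:1](/[CH:5]=[N:4]/C)=[N+:2]=[N-:3]`

How far along its path does the saddle point of this step lie, and where does that place it among steps of its kind?

The bond that has to be made is N4-N3, and the reaction as drawn shows which atoms it joins: `CC(C)C[C:1](/[CH:5]=[N:4]/C)=[N+:2]=[N-:3]>>CC(C)C[c:1]1[cH:5][n:4](C)[n:3][n:2]1`. As drawn, no bond has to be broken outright; what has to change besides is the bonding along C5-C1, N4-C5, C1-N2 and N2-N3.

As drawn, from left to right, this step is a ring closure of an alpha-diazoimine to a 1,2,3-triazole.

Let us read the reactant atom by atom, patiently. C1 is the diazo carbon. It is doubly bonded to N2, which carries the formal plus charge, and N2 is doubly bonded to N3, which carries the formal minus charge. The same C1 bears an isobutyl group, attached through its methylene end, and it is singly bonded to C5. C5 is the imine carbon: it holds one hydrogen and a double bond to N4. N4 is the imine nitrogen, and it bears a methyl group. N2 and N3 bear no substituent at all. The open chain therefore runs N3, N2, C1, C5, N4, and its two ends are the two nitrogens that have to meet.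

Now look at the other side of the arrow. N4-N3 forms, and that joins the two ends of the chain. The product has a five-membered ring, and the reactant has none. Every ring atom is one of the labelled atoms: C1, C5, N4, N3 and N2. The groups stay where they were: the isobutyl group on C1, the hydrogen on C5, the methyl group on N4. N2 and N3 are bare ring nitrogens, and the triazole is drawn with no formal charges. No atom leaves, so reactant and product are isomers. C5-C1 is a single bond in the reactant, N4-C5, C1-N2 and N2-N3 are double bonds there, and in the product all are bonds of the ring.

How far a bond has come means the share that it has made of its change in Wiberg bond order between the path's two ends; energies are electronic, at B3LYP-D3(BJ)/def2-SVP, in the gas phase, counted from the minimum at the reactant end of the path.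

7.8 kcal/mol up to the saddle point, -24.3 kcal/mol from end to end of the path.

The saddle point in numbers: N4-N3 2.27 Å (bond order 0.32).

The 54 steps of its class, computed alike, have a median of 20% for how far the forming bond has come at the saddle point, and eight of ten lie between 16% and 23%; here it is 21%: this step lies inside that span.

Halved at the median of their reaction energies, -22.4 kcal/mol, these steps show a median of 19% at the saddle points of the more downhill half and of 21% in the other half: in this class the bonds have come less far at the saddle points of the more downhill steps; this step is of the more downhill half.

Taken class by class, 87 classes computed alike: the classes' saddle points lie at a median of 27% in the third with the most downhill median reaction energies (-107.9 kcal/mol to -31.5 kcal/mol), 39% in the middle third, 51% in the third at the uphill end (-9.5 kcal/mol to +39.7 kcal/mol); this step's class, at -22.4 kcal/mol, belongs to the middle third; for related steps textbooks know this direction, the more downhill the earlier the saddle point, as the Hammond postulate.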